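All four paths start from the same two molecules, the diene `[CH2:6]=[CH:4][C:2](=[CH2:9])Br` and the amide `[CH2:1]=[CH:8]C(=O)N(C)C`. In the diene, bromine sits on C2, C9 is the methylene next to it, C4 carries one hydrogen, and C6 is the methylene at the far end. In the amide, C8 carries the dimethylamide group and C1 is the methylene end. Whatever the path, the reacting atoms form a ring of six atoms at the transition state. C4-C2 rises to a double bond. C6-C4, C2-C9 and C1-C8 drop to single bonds.

Where, then, is the fork? It lies in which ends meet. On the meta paths C6-C1 and C9-C8 form, and the product is `CN(C)C(=O)[C@@H:8]1[CH2:1][CH2:6][CH:4]=[C:2](Br)[CH2:9]1`. On the para paths C6-C8 and C9-C1 form, and the product is `CN(C)C(=O)[C@@H]1CC=C(Br)CC1`. Each of these pairings goes by two names, exo and endo, with the same bonds changing and the same product as drawn.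

Three things have to be known. How far have the new bonds come at each transition state? How high is each barrier? Can one of the four be named on those barriers?

Terms come before any judgement of a bond: the charges are IAO charges and the bond orders are of Wiberg's kind, in the IAO basis, at B3LYP-D3(BJ)/def2-SVP. Start with the exo name on the meta pairing, where C6-C1 and C9-C8 are the new bonds: on average the two forming bonds stand at 35% of their change in bond order at the transition state of the exo meta path. How high does that transition state stand? One convention is needed for the answer: what follows is electronic energy at ωB97M-V/def2-TZVP on geometries from B3LYP-D3(BJ)/def2-SVP in the gas phase wherever nothing else is named, with each barrier counted from the separated molecules. This transition state comes to a 15.3 kcal/mol barrier in electronic energy above the separated molecules at ωB97M-V/def2-TZVP//B3LYP-D3(BJ)/def2-SVP in the gas phase on the exo meta path.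

Now the exo name on the para pairing, with C6-C8 and C9-C1 as the new bonds: on average the two forming bonds stand at 36% of their change in bond order at the transition state of the exo para path. The calculation has a 15.1 kcal/mol barrier in electronic energy above the separated molecules at ωB97M-V/def2-TZVP//B3LYP-D3(BJ)/def2-SVP in the gas phase on the exo para path.

The endo name on the meta pairing brings back C6-C1 and C9-C8: on average the two forming bonds stand at 35% of their change in bond order at the transition state of the endo meta path. This saddle point shows a 16.1 kcal/mol barrier in electronic energy above the separated molecules at ωB97M-V/def2-TZVP//B3LYP-D3(BJ)/def2-SVP in the gas phase on the endo meta path.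

There remains the endo name on the para pairing, where C6-C8 and C9-C1 close: on average the two forming bonds stand at 35% of their change in bond order at the transition state of the endo para path. The computed saddle point comes to a 16.6 kcal/mol barrier in electronic energy above the separated molecules at ωB97M-V/def2-TZVP//B3LYP-D3(BJ)/def2-SVP in the gas phase on the endo para path.

Can one path be named from these four numbers? The exo para path and the exo meta path lie too close to name a winner. In numbers, the barrier in electronic energy above the separated molecules at ωB97M-V/def2-TZVP//B3LYP-D3(BJ)/def2-SVP in the gas phase of the exo meta path and that of the exo para path lie 0.2 kcal/mol apart, which counts as about the same. The whole set spans a range of 1.5 kcal/mol between the lowest and the highest value of the barrier in electronic energy above the separated molecules at ωB97M-V/def2-TZVP//B3LYP-D3(BJ)/def2-SVP in the gas phase in the series. Within the para pairing, going from the endo para path to the exo para path lowers the barrier in electronic energy above the separated molecules at ωB97M-V/def2-TZVP//B3LYP-D3(BJ)/def2-SVP in the gas phase by 1.5 kcal/mol, from 16.6 kcal/mol to 15.1 kcal/mol. Within the meta pairing, the barrier in electronic energy above the separated molecules at ωB97M-V/def2-TZVP//B3LYP-D3(BJ)/def2-SVP in the gas phase on the exo meta path, 15.3 kcal/mol, and that on the endo meta path, 16.1 kcal/mol, are about the same.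

What can be said of the transition states themselves? Where do they stand on the way to the products? The transition state is early in all four paths. Do the two new bonds keep pace with each other? In rising order of the synchronicity at the transition state: the endo para path, 0.75, and the exo para path, 0.75, about the same; the endo meta path, 0.81, and the exo meta path, 0.82, about the same. On the para pairing, which of the two new bonds has come further? At the transition state of the exo para path, C9-C1 is further along than C6-C8, and C9-C1 is further along than C6-C8 at the transition state of the endo para path.

What charge stands on C8, the carbon with the dimethylamide group? The optimised structures have -0.20 e on C8 at the transition state of the exo meta path and -0.21 e on C8 at the transition state of the exo para path. Under the endo name there are -0.19 e on C8 at the transition state of the endo meta path and -0.20 e on C8 at the transition state of the endo para path.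

And the products at the end of the four paths? In rising order of the reaction energy in electronic energy between the separate, relaxed molecules of the two sides at ωB97M-V/def2-TZVP//B3LYP-D3(BJ)/def2-SVP in the gas phase: the endo para path, -49.3 kcal/mol, and the exo para path, -49.3 kcal/mol, and the endo meta path, -49.2 kcal/mol, and the exo meta path, -49.2 kcal/mol, about the same.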